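Can you take me through what changes in this step, atom by atom?

Begin with the groups at the reacting atoms, as the drawing has them: `F[B-:8](F)([CH2:7][CH:4]=[CH2:3])[N+:1](Cc1ccoc1)=[CH2:2]>>F[B:8](F)[N:1](Cc1ccoc1)[CH2:2][CH2:3][CH:4]=[CH2:7]`. As drawn, from left to right, this step is a transfer of the allyl group from boron to the imine carbon within the adduct of an allylborane with an imine, over a ring of six, giving an aminoborane. On the left stands one molecule, `[CH2:3]=[CH:4][CH2:7][B-:8](F)(F)[N+:1](=[CH2:2])Cc1ccoc1`. Its boron atom B8 bears two fluorine atoms and the negative formal charge. Its nitrogen atom N1 bears the positive formal charge and a methylene group that leads on to a furan ring; N1 is joined to B8 and, by a double bond, to the methylene carbon C2. The allyl chain starts at B8: C7 is the methylene carbon on boron, C4 is the inner carbon, and C3 is the terminal carbon, with the double bond drawn between C3 and C4. On the right stands again one molecule, `[CH2:7]=[CH:4][CH2:3][CH2:2][N:1](Cc1ccoc1)[B:8](F)F`, and it has no formal charges. The new bond is C3-C2, between the terminal carbon of the allyl chain and the imine carbon. The bond that is gone is C7-B8. C3-C4 drops to a single bond, C4-C7 rises to a double bond, and N1-C2 drops to a single bond. On N1 the product carries a chain of four carbons, C2, C3, C4 and C7, with C7 as the terminal methylene of its double bond.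

Energies, geometries and harmonic frequencies alike come from B3LYP-D3(BJ)/def2-SVP, gas phase; in this class one molecule becomes another; both reaction energies are taken between the reactant and the product, each at its lowest located minimum, the reactant side's energy being taken off the product side's; free energies are for ideal gases at 298.15 K, each species at 1 atm; the entropy term of a correction is minus that temperature times the change of entropy, so a loss of entropy gives it a plus sign. This step's reaction energy: -24.8 kcal/mol in electronic energy, -23.8 kcal/mol in free energy; the correction is +1.0 kcal/mol. The correction splits into +1.8 kcal/mol from zero-point energy and thermal enthalpy and -0.8 kcal/mol from the entropy term. Over 17,607 computed steps of every class in which one molecule becomes another (up to 26 non-hydrogen atoms), the middle one of the corrections is +0.1 kcal/mol; four in five stay between -1.6 kcal/mol and +3.1 kcal/mol; for a step whose class is not counted, that gives the rule by the count of molecules: the electronic reaction energy as it stands, margin 3.0 kcal/mol. Within the class, over 192 counted steps, the correction has its median at +1.5 kcal/mol; +0.5 kcal/mol to +2.6 kcal/mol holds four of five; this step lies inside that range. To estimate the reaction energy in free energy of a further step of this class, add 1.5 kcal/mol to its electronic reaction energy and allow a margin of 1.1 kcal/mol, which is that range's greatest distance from the median and holds at least four in five of the counted corrections; what the margin covers is the correction's spread, not the error of a reaction energy; this class's margin exceeds half of its median correction (1.1 kcal/mol against 1.5 kcal/mol): four in five counted steps are corrected the same way, by anything from +0.5 kcal/mol to +2.6 kcal/mol, so the class's rule gives the sign rather than the amount. On this step the rule by the count of molecules adds nothing: -24.8 kcal/mol against -23.8 kcal/mol computed, 1.0 kcal/mol apart, inside the count's margin of 3.0 kcal/mol. The class's rule on this step: -24.8 kcal/mol plus 1.5 kcal/mol gives -23.3 kcal/mol, which lies 0.5 kcal/mol from the computed -23.8 kcal/mol, inside the class's margin of 1.1 kcal/mol; on this step the class's rule is the closer of the two.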